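`CCC(=O)[C@@H:6]1[CH2:5][C:8](c2ccccc2)=[N:7]1`

Which bonds have to be made and broken in this step, and what does each reacting atom carry?

Four bonds are involved: C5-C6, C5-C8, N7-C6 and C8-N7. The reaction as drawn is `CCC(=O)[C@@H:6]1[CH2:5][C:8](c2ccccc2)=[N:7]1>>CCC(=O)/[CH:6]=[N:7]/[C:8](c1ccccc1)=[CH2:5]`. The step drawn here, read from left to right, is a four-electron ring opening of a 1-azetine.

Start with the reactant, `CCC(=O)[C@@H:6]1[CH2:5][C:8](c2ccccc2)=[N:7]1`, which holds a four-membered ring. Going round that ring, C5 is bonded to C6, C6 to N7, N7 to C8 and C8 to C5. C5 is a methylene carbon, with two hydrogens and no other group. C6 bears one hydrogen and the propanoyl group, whose carbonyl carbon is bonded directly to the ring, and C6 is drawn as a stereocentre. N7 bears no hydrogen and has no substituent beyond its two ring neighbours. C8 bears the phenyl group and is joined to N7 by the one double bond of the ring. The carbonyl group and the benzene ring are drawn alike on both sides of the reaction, and neither holds a bond on our list.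

Now take the changes bond by bond. C5-C6 breaks, and it is the one bond that is lost. C5-C8 rises to a double bond. N7-C6 rises to a double bond. C8-N7 drops to a single bond. No bond forms between atoms that were unbonded in the reactant, and no bond to hydrogen changes: C5 keeps two hydrogens and C6 keeps one.

The product is the open chain `CCC(=O)/[CH:6]=[N:7]/[C:8](c1ccccc1)=[CH2:5]`. Its new double bonds make C5 a methylene end on C8 and C6 an imine carbon bearing its hydrogen and the propanoyl group, and the stereocentre at C6 is gone.

Gas phase, electronic energies, barriers from the reactant at its lowest located minimum; the geometries come from B3LYP-D3(BJ)/def2-SVP. Between B3LYP/def2-SVP and B3LYP-D3(BJ)/def2-SVP this step's barrier moves by -0.3 kcal/mol: from 32.4 kcal/mol to 32.1 kcal/mol. For that change the class's median is -0.3 kcal/mol over 328 steps computed alike; eight of ten lie between -1.3 kcal/mol and +0.3 kcal/mol; this step lies inside that span. A small median move, -0.3 kcal/mol: on a next step of this class computed alike allow for 1.0 kcal/mol around the barrier at B3LYP/def2-SVP with the median added: so near the sum came to the barrier at B3LYP-D3(BJ)/def2-SVP in eight of ten or more of these steps. Held against this step: the sum, 32.1 kcal/mol, lies 0.0 kcal/mol from the barrier at B3LYP-D3(BJ)/def2-SVP, 32.1 kcal/mol: inside the allowance.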